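Let us put the step on the board and stand back for a moment: `CC[C:9](=[O:5])/[CH:7]=[CH:3]\[O:6][Si:2](C)(C)C>>CC/[C:9]([O:5][Si:2](C)(C)C)=[CH:7]/[CH:3]=[O:6]`.

The step drawn here, read from left to right, is a 1,5-shift of a silyl group between the two oxygens of a silyl enol ether of a 1,3-dicarbonyl compound.

The forecaster reasoned that the geometry of the double bond would put O5 and O6 on the same side, so that the two oxygens and the silicon could close a ring. It reasoned that silicon would tolerate a five-coordinate environment well. From there one would expect a transition state with silicon bridging both oxygens at roughly equal distances. Each of those distances should exceed a normal single bond between silicon and oxygen, and the forecaster expected the forming one to be marginally the longer of the two. The forecaster argued that a shift between two equivalent kinds of oxygen with its two ends close in energy should have a central transition state. That would mean forming and breaking bonds of nearly equal length. The forecaster expected a migrating silicon to make the barrier lower than that of a comparable proton or alkyl shift, but was mistaken about the proton, which passes between two such oxygens with very little barrier. It also expected some cost from entropy and from closing the ring.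

Now let us read the drawing slowly before we ask for any numbers. On the left, Si2 sits on O6, and O6 is bonded to C3. C3 is doubly bonded to C7, C7 is joined to C9, and C9 carries the ketone oxygen O5 and the ethyl group. So three carbons, C3, C7 and C9, bridge the two oxygens. The three methyl groups stay on silicon on both sides of the arrow, and the ethyl group stays on C9. On the right, O5-Si2 is the new bond, and O6-Si2 is lost.

We go to the calculation and look at the top of the path. The saddle point has a single imaginary frequency of 115i cm-1. Of the stretching of the two forming and breaking bonds in the imaginary mode, O5-Si2 makes up 50%.

What do the two bonds to silicon look like up there? Let us begin with the new bond, O5-Si2, and read it from its finished form. The product carries O5-Si2 measuring 1.72 Å at the product end of the path. The saddle point has O5-Si2 measuring 1.95 Å at the transition state. The forecast of 2.05 Å for O5-Si2 is 0.10 Å longer than the calculated value and counts as a hit.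

Now O6-Si2, the bond that breaks. The reactant starts with O6-Si2 measuring 1.72 Å at the reactant end of the path, and the optimised saddle point has O6-Si2 measuring 1.95 Å at the transition state. The forecast of 2.00 Å for O6-Si2 is 0.05 Å longer than the calculated value and counts as a hit.

Lengths are one ruler, and we want a second one for how far each bond has come. Here we use this one: by bond order is meant the Wiberg bond order in the IAO basis, by charge the IAO charge, at B3LYP-D3(BJ)/def2-SVP. The two bonds to silicon carry a bond order of 0.44 for O5-Si2 at the transition state and a bond order of 0.44 for O6-Si2. O5-Si2 has made 61% of its change in bond order, and O6-Si2 has made 38% of its change in bond order.

The drawing asks the same question of the chain between the oxygens. C9-C7 rises to a double bond and C3-O6 rises to a double bond, while O5-C9 drops to a single bond and C7-C3 drops to a single bond. At the saddle point we read a bond order of 1.33 for C9-C7 and a bond order of 1.44 for C3-O6. Beside them stand a bond order of 1.42 for O5-C9 and a bond order of 1.39 for C7-C3.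

Let us pull the two bonds to silicon back into view. The two forming and breaking bonds have made 49% of their change in bond order on average. That brings us to the look of the transition state: the blind forecast that the transition state would be central holds: this is a central transition state.

While we are at the top, let us write the charges on the board, each atom beside its own starting value. O6 begins with a charge of -0.52 e on O6 at the reactant end of the path and then has a charge of -0.45 e on O6 at the transition state. O5 begins with a charge of -0.46 e on O5 at the reactant end of the path and then has a charge of -0.47 e on O5 at the transition state. Si2 begins with a charge of 1.29 e on Si2 at the reactant end of the path and then has a charge of 1.25 e on Si2 at the transition state.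

One question remains on the board: how high is the climb? Barriers are counted from the minimum at the reactant end of the path; unless something else is named they are given in free energy (low modes after Grimme, 1 M), in the gas phase, at ωB97X-D/def2-SVP//B3LYP-D3(BJ)/def2-SVP. For this step the calculation arrives at a 12.2 kcal/mol barrier in free energy (low modes after Grimme, 1 M) above the minimum at the reactant end of the path at ωB97X-D/def2-SVP//B3LYP-D3(BJ)/def2-SVP in the gas phase. The blind forecast of 18.0 kcal/mol for the barrier in free energy (low modes after Grimme, 1 M) above the minimum at the reactant end of the path at ωB97X-D/def2-SVP//B3LYP-D3(BJ)/def2-SVP in the gas phase lies 5.8 kcal/mol over the calculated value.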